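`C/[CH:8]=[CH:3]\N.C/[N:5]=[N:4]/[CH3:7]`

As drawn, C3 carries the amino group and C8 the methyl group, the two joined by a double bond; in the other partner a methyl group sits on N5 and another on N4, and that second one is C7, the carbon that holds H7: `C/[CH:8]=[CH:3]\N.C/[N:5]=[N:4]/[CH3:7]>>C[N:5]([N:4]=[CH2:7])[CH:3](N)[CH2:8]C`. Comparing the two sides atom by atom, C7-H7 breaks, H7-C8 forms and N5-C3 forms. In the same step C7-N4 rises to a double bond, N4-N5 drops to a single bond and C3-C8 drops to a single bond. In the product, the old methyl group on N4 is a methylene end, N5 has its methyl group, N4 and C3 as neighbours, and C3 keeps its amino group and now bears an ethyl group, with C8 as its inner carbon. At the saddle point the reacting atoms C3, C8, H7, C7, N4 and N5 form a ring of six atoms.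

The saddle point and the minima on both sides were optimised at B3LYP-D3(BJ)/def2-SVP in the gas phase. Every other level here is a single point on those geometries: B3LYP/def2-SVP, M06-2X/def2-TZVP and ωB97M-V/def2-TZVP.

Open questions for this step. How high is the saddle point above the two separated molecules? How much does that height change when only the level changes and the geometries stay put? And what does the dispersion term alone do to it?

Before any number, the convention: energies are given in electronic energy at B3LYP-D3(BJ)/def2-SVP in the gas phase, unless something else is named, and a barrier is counted from the separated molecules.

Shifts come before heights in these notes, taken in the order of the names above. Start with the dispersion term. At B3LYP-D3(BJ)/def2-SVP, in electronic energy, the D3(BJ) dispersion term lowers the barrier, counted from the separated molecules, by 7.2 kcal/mol. Next, a change of both method and basis set. In electronic energy in the gas phase, the change from B3LYP-D3(BJ)/def2-SVP to M06-2X/def2-TZVP//B3LYP-D3(BJ)/def2-SVP raises the barrier, counted from the separated molecules, by 9.3 kcal/mol. Same geometries again, and the last change of level. In electronic energy in the gas phase, the change from B3LYP-D3(BJ)/def2-SVP to ωB97M-V/def2-TZVP//B3LYP-D3(BJ)/def2-SVP raises the barrier, counted from the separated molecules, by 10.1 kcal/mol.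

Now the heights themselves, in the same order, beginning with the level the geometries come from. The reference value is a barrier of 24.1 kcal/mol in electronic energy above the separated molecules at B3LYP-D3(BJ)/def2-SVP in the gas phase. On the same geometries, leaving out the dispersion term gives a barrier of 31.3 kcal/mol in electronic energy above the separated molecules at B3LYP/def2-SVP//B3LYP-D3(BJ)/def2-SVP in the gas phase. Next in line stands a barrier of 33.3 kcal/mol in electronic energy above the separated molecules at M06-2X/def2-TZVP//B3LYP-D3(BJ)/def2-SVP in the gas phase. Finally there is a barrier of 34.2 kcal/mol in electronic energy above the separated molecules at ωB97M-V/def2-TZVP//B3LYP-D3(BJ)/def2-SVP in the gas phase.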